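`COC/[CH:3]=[CH:1]/[O:2][CH2:9]/[CH:8]=[CH:6]/C>>COC[C@H:3]([C@H:6](C)[CH:8]=[CH2:9])[CH:1]=[O:2]`

`C/[CH:6]=[CH:8]/[CH2:9][O:2]/[CH:1]=[CH:3]/C1CC1>>C[C@H:6]([CH:8]=[CH2:9])[C@@H:3](C1CC1)[CH:1]=[O:2]`

One class holds both reactions shown: taken from left to right as drawn, either one is a Claisen-type [3,3]-sigmatropic rearrangement of an allyl vinyl or allyl aryl ether, sulfide or amine.

The single change between the two structures is the group on C3: a methoxymethyl group in the methoxymethyl member, and a ring of three carbons in the cyclopropyl member. On the left-hand side of each reaction stands one open-chain ether. Its oxygen O2 links C1, which is double-bonded to C3, with the methylene carbon C9, and C9 is bonded to C8, which is double-bonded to C6. On the right-hand side of each reaction stands one open-chain aldehyde, with its carbonyl at C1 and O2 and a terminal alkene at C8 and C9. In both members C3-C6 forms and O2-C9 breaks. C1-O2 rises to a double bond, C9-C8 rises to a double bond, C3-C1 drops to a single bond and C8-C6 drops to a single bond. The changed group sits directly on C3 on both sides, on an atom whose bonds change. On the left-hand side C3 is an alkene carbon; on the right-hand side it is a saturated carbon bonded to C6 and to the aldehyde carbon C1.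

Which member has the lower, that is the more negative, reaction energy is said only for differences above 1.0 kcal/mol; a reaction energy is, for both members, the difference between the reactant and the product, each at its lowest located minimum, left-hand side subtracted from right-hand side; neither kind of energy has structures of its own: structures and harmonic frequencies are those of B3LYP-D3(BJ)/def2-SVP; the reaction energies compared come from the single level B3LYP-D3(BJ)/def2-SVP, for the gas phase; the conditions behind a free energy are an ideal gas at 1 atm for each molecule, and 298.15 K. The methoxymethyl member has a reaction energy of -13.9 kcal/mol in electronic energy, the cyclopropyl member one of -13.4 kcal/mol; the two differ by 0.5 kcal/mol: too close to call. In free energy the reaction energy of the methoxymethyl member is -14.9 kcal/mol and that of the cyclopropyl member -13.0 kcal/mol; the difference comes to 1.9 kcal/mol, and the lower value belongs to the methoxymethyl member. Run the cyclopropyl member's reaction forwards and the methoxymethyl member's backwards, on paper: the energy of that exchange is the cyclopropyl member's reaction energy less the methoxymethyl member's. On going from electronic energy to free energy the reaction energy of the methoxymethyl member shifts by -1.0 kcal/mol, the one of the cyclopropyl member by +0.4 kcal/mol; the difference was +0.5 kcal/mol and becomes +1.9 kcal/mol: a change of 1.4 kcal/mol. In this class, where 1,477 pairs of 1,515 reactions are counted, the median shift of a reaction energy is 0.7 kcal/mol in size, the median change of a difference 0.6 kcal/mol; eight in ten differences change by 1.2 kcal/mol or less; a lower member is named in electronic energy in 1,083 pairs; in free energy that member stays lower in 939, gives way in none, and the call is too close in 144; the pairs counted for the class include this pair. If a further pair from the class is to be judged, the difference in electronic energy is kept as the estimate in free energy, with 1.2 kcal/mol either way covering eight cases out of ten; in 939 of the 1,083 ranked pairs the lower member stays the same; one reaction energy alone shifts by 0.7 kcal/mol in the median, more than the 0.6 kcal/mol of a difference but short of double; what is measured is the change of the kind of energy, not the error of the harmonic treatment. In this pair the difference changes by 1.4 kcal/mol, outside the rule's 1.2 kcal/mol; in electronic energy no lower member can be named, while in free energy the methoxymethyl member lies lower.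

How often such an estimate holds was counted on some computed cases of the class; for further cases it may hold less often.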